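The reactant `N#CC/[C:3]([CH2:4]C#N)=[O+:1]/[O-:7]` and the product `N#CC/[C:3](=[CH:4]/C#N)[O:1][OH:7]` can be read atom by atom, beginning with the groups at the reacting atoms. In the reactant C3 has three neighbours: a cyanomethyl group, the methylene carbon C4 and the oxygen O1. C4 holds H4, another hydrogen and a cyano group, so C4 with its cyano group is a cyanomethyl group as well. C3 thus bears two identical arms as drawn, and the labels mark the arm that reacts. Next to C3 stands O1, joined to it by a double bond and carrying a formal positive charge. O7 is bonded to O1 alone and carries a formal negative charge.

The step drawn here, read from left to right, is a 1,4-shift of a hydrogen from the syn alkyl group of a carbonyl oxide to its end oxygen.

Which bonds must form and break to reach the product? H4 is the atom that moves. H4-C4 breaks and H4-O7 forms, so one bond breaks and one forms as drawn. Between C4 and O7 the drawn chain runs through C3 and O1.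

What happens to the bonds along that chain? C4-C3 rises to a double bond. C3-O1 drops to a single bond. O1 and O7 stay joined by a single bond on both sides of the arrow. The formal charges on O1 and O7 are absent from the product, which carries no formal charge on any atom as drawn.

What does the product carry at these atoms? C3 keeps the cyanomethyl group of the other arm and holds O1 by a single bond. O1 is bonded to O7, and O7 holds the former H4, which makes a hydroperoxide group on C3. C4 keeps one hydrogen and its cyano group, so that cyano group now stands on a carbon of the new double bond.

Which parts stay outside the change? Both cyano groups keep their triple bonds as drawn, and the methylene carbon of the other arm keeps both of its hydrogens.

Where between these two structures does the saddle point of this step lie, and where does that place it among the steps of its class?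

At B3LYP-D3(BJ)/def2-SVP in the gas phase: electronic energies, counted from the minimum at the reactant end of the path; a bond's progress is the share made of its change in Wiberg bond order between the path's two ends. This step's barrier is 14.4 kcal/mol and its reaction energy -27.5 kcal/mol. The saddle point in numbers: H4-O7 1.36 Å (bond order 0.38) and H4-C4 1.35 Å (bond order 0.49).

The 54 steps of its class, computed alike, have a median of 44% for how far the two forming and breaking bonds have come at the saddle point, and eight of ten lie between 42% and 48%; here it is 44% on the mean: this step lies inside that span. Of these steps the half with a reaction energy of -17.3 kcal/mol or under has its saddle points at a median of 43%, the other half at 46%: 3 points apart, the more downhill half the less far along, but step by step the tie is weak (a correlation of +0.27 between reaction energy and progress; under +0.50): in this class the two halves do not part clearly; this step is of the more downhill half. Beside two other classes computed alike, from the most downhill on, each with its median reaction energy and the median of how far the bonds have come at its saddle points: a 1,3-dipolar cycloaddition of a nitrile imine to an alkyne, 163 steps: -107.9 kcal/mol, 15%; this step's class, 54 steps: -17.3 kcal/mol, 44%; an uncatalysed transfer of two hydrogens from an alcohol to a carbonyl group, 133 steps: +6.0 kcal/mol, 51%. On a next step of this step's class allow for 4 points to either side of the class's median: eight of ten or more of its steps lie within that.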